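Two structures meet in `O=c1o[cH:9][cH:3][cH:4][cH:5]1.C[C:1](Cl)=[CH2:7]>>C[C@:1]1(Cl)[C@@H:5]2C(=O)O[C@@H:9]([CH:3]=[CH:4]2)[CH2:7]1`. On the ring, C5 stands next to the carbonyl carbon of the lactone and C9 is bonded to the ring oxygen, with C3 and C4 between them. On the alkene, C1 bears a methyl group and a chlorine, and C7 is a methylene end. The step drawn here, read from left to right, is a Diels-Alder reaction of a 2-pyrone with an alkene. Two bonds form, C5-C1 and C9-C7. C1-C7 drops to a single bond, and C4-C3 rises to a double bond. In the product the carbonyl carbon stays on C5 and the ring oxygen stays on C9.

The forecaster reasoned that the delocalization of the lactone ring had to be given up on the way to the transition state. It reasoned that a methyl group and a chlorine on C1 would do little to activate the alkene. The forecaster concluded that the barrier would stand above that of a parent diene with a parent alkene. The forecaster argued that two pi bonds turning into two sigma bonds would release energy. It thought that the lost delocalization and the bridged lactone would take a good part of that back.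

Now to the barrier itself. For what follows, the level is ωB97M-V/def2-TZVP//B3LYP-D3(BJ)/def2-SVP in the gas phase, the energies are given in electronic energy and a barrier is counted from the separated molecules, unless something else is named. The calculation finds a barrier that comes to 23.0 kcal/mol in electronic energy above the separated molecules at ωB97M-V/def2-TZVP//B3LYP-D3(BJ)/def2-SVP in the gas phase. The blind forecast of 29.0 kcal/mol for the barrier in electronic energy above the separated molecules at ωB97M-V/def2-TZVP//B3LYP-D3(BJ)/def2-SVP in the gas phase lies 6.0 kcal/mol over the calculated value.

The zero-point correction brings a barrier that comes to 24.3 kcal/mol in electronic energy with zero-point energy above the separated molecules at ωB97M-V/def2-TZVP//B3LYP-D3(BJ)/def2-SVP in the gas phase. Enthalpy then gives a barrier that comes to 23.6 kcal/mol in enthalpy above the separated molecules at ωB97M-V/def2-TZVP//B3LYP-D3(BJ)/def2-SVP in the gas phase. In free energy, the saddle point stands at a barrier that comes to 37.6 kcal/mol in free energy (harmonic, 1 atm) above the separated molecules at ωB97M-V/def2-TZVP//B3LYP-D3(BJ)/def2-SVP in the gas phase. The treatment of the low modes brings in a barrier that comes to 37.9 kcal/mol in free energy (low modes after Grimme, 1 atm) above the separated molecules at ωB97M-V/def2-TZVP//B3LYP-D3(BJ)/def2-SVP in the gas phase. The standard state of a free energy for dissolved molecules is a fixed concentration of unit molarity, taken in place of a fixed pressure. On this standard state the harmonic treatment yields a barrier that comes to 35.7 kcal/mol in free energy (harmonic, 1 M) above the separated molecules at ωB97M-V/def2-TZVP//B3LYP-D3(BJ)/def2-SVP in the gas phase. With the low modes treated after Grimme, the same standard state yields a barrier that comes to 36.0 kcal/mol in free energy (low modes after Grimme, 1 M) above the separated molecules at ωB97M-V/def2-TZVP//B3LYP-D3(BJ)/def2-SVP in the gas phase.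

Where does the count start? Counted from the complex of the two partners the barrier in electronic energy at B3LYP-D3(BJ)/def2-SVP in the gas phase is 7.3 kcal/mol higher than counted from the separated molecules. One caution: in a basis of this size each partner borrows the other's basis functions once the two are close, which lowers the complex and the transition state by a few kcal/mol against the separated molecules (basis-set superposition). The calculation arrives at a barrier that comes to 28.6 kcal/mol in electronic energy above the complex of the two partners at ωB97M-V/def2-TZVP//B3LYP-D3(BJ)/def2-SVP in the gas phase. Its free-energy counterpart is a barrier that comes to 32.2 kcal/mol in free energy (harmonic, 1 atm) above the complex of the two partners at ωB97M-V/def2-TZVP//B3LYP-D3(BJ)/def2-SVP in the gas phase.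

The step has a reaction energy that comes to -24.4 kcal/mol in electronic energy between the minima at the two ends of the path at ωB97M-V/def2-TZVP//B3LYP-D3(BJ)/def2-SVP in the gas phase. The two sides show a reaction energy that comes to -30.0 kcal/mol in electronic energy between the separate, relaxed molecules of the two sides at ωB97M-V/def2-TZVP//B3LYP-D3(BJ)/def2-SVP in the gas phase. The blind forecast of -21.0 kcal/mol for the reaction energy in electronic energy between the separate, relaxed molecules of the two sides at ωB97M-V/def2-TZVP//B3LYP-D3(BJ)/def2-SVP in the gas phase lies 9.0 kcal/mol over the calculated value.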